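`[CH2:7]=[N+:5]=[N-:9].CCO[C:1]#[CH:2]>>CCO[C:1]1=[CH:2][CH2:7][N:5]=[N:9]1`

`C[CH:7]=[N+:5]=[N-:9].CCO[C:1]#[CH:2]>>CCO[C:1]1=[CH:2][C@@H:7](C)[N:5]=[N:9]1`

The two reactions shown share their class: either one, taken from left to right as drawn, is a 1,3-dipolar cycloaddition of a diazo compound to an alkyne.

The hydrogen member and the methyl member share their alkyne partner on the left-hand side: an ethoxy group stands on C1, and C1 is joined to C2 by a triple bond. Its partner in each is a diazo compound, with C7, N5 and N9 in a row, a positive formal charge on N5 and a negative one on N9. The right-hand side of each is a single molecule, a five-membered ring of C1, C2, C7, N5 and N9, with no formal charges. Two bonds are new there: C7-C2 and N9-C1. C7-N5 drops to a single bond, and C1-C2 drops to a double bond. The hydrogen member has a hydrogen on C7 where the methyl member has a methyl group. That group thus sits directly on an atom whose bonds change: on the diazo carbon on the left-hand side, and on the ring carbon between C2 and N5 on the right-hand side.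

A reaction energy is, for both members, the difference between the separate, relaxed molecules of the two sides, left-hand side subtracted from right-hand side; lower means more negative or less positive, and a lower member is named only where the two differ by more than 1.0 kcal/mol; gas phase and electronic energy are common to the four reaction energies; at neither level is a structure relaxed again: reactants and products stand as optimised at B3LYP-D3(BJ)/def2-SVP.

The reaction energies at M06-2X/def2-TZVP are -61.1 kcal/mol (the hydrogen member) and -62.6 kcal/mol (the methyl member); the difference comes to 1.5 kcal/mol, and the lower value belongs to the methyl member.

The hydrogen member's reaction energy at ωB97M-V/def2-TZVP amounts to -66.0 kcal/mol, the methyl member's to -67.9 kcal/mol: a difference of 1.9 kcal/mol, and the methyl member lies lower.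

The methyl member's reaction energy less the hydrogen member's equals the energy of an exchange on paper, in which the methyl member's reaction runs forwards and the hydrogen member's backwards.

As the level changes, the hydrogen member's reaction energy shifts by -4.9 kcal/mol, the methyl member's by -5.3 kcal/mol: the difference goes from -1.5 kcal/mol to -1.9 kcal/mol, a change of 0.4 kcal/mol.

Within the class (329 counted pairs from 315 reactions), by size, reaction energies shift by 5.1 kcal/mol in the median and differences change by 0.4 kcal/mol; eight in ten differences change by no more than 0.7 kcal/mol; 261 pairs can be ranked at M06-2X/def2-TZVP, and at ωB97M-V/def2-TZVP the ranking is unchanged in 254, reversed in none and lost, as too close, in 7; that count includes this pair.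

In the case of one more pair from this class, take the difference at ωB97M-V/def2-TZVP to be its value at M06-2X/def2-TZVP: within 0.7 kcal/mol of that value eight times out of ten; the lower member stays the lower in 254 of 261 pairs that can be ranked; single reaction energies are shifted at least twice as much, 5.1 kcal/mol against 0.4 kcal/mol in the median; agreement between the two settings is counted; the accuracy of either level is a separate matter.

The rule, applied to this pair, misses by 0.4 kcal/mol, within the 0.7 kcal/mol allowed; the ranking is the same both times: the methyl member lies lower at M06-2X/def2-TZVP and at ωB97M-V/def2-TZVP.

How often such an estimate holds was counted on some computed cases of the class; for further cases it may hold less often.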